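Notes to self on the formyl shift in `[H]/N=[C:3](/[CH:8]=O)[C:1](N)=[O:5]`, which ends as `N=[C:3]=[C:1](N)[O:5][CH:8]=O`.

Start with what sits where. C3 is the imine carbon: it is double-bonded to a nitrogen that carries a hydrogen, and it holds two carbon substituents. One is the formyl carbon C8, which has its own hydrogen and its own carbonyl oxygen. The other is C1, the amide carbon, which bears an amino group and the carbonyl oxygen O5. So O5 is two bonds away from C3 and C8 is bonded directly to C3, on different branches.

What has to happen, as drawn. C8-O5 forms and C3-C8 breaks: the formyl group moves from carbon to oxygen. C1-C3 rises to a double bond and C1-O5 drops to a single bond. In the product C3 is double-bonded on both sides, to nitrogen and to C1, and C1 carries the amino group and the formyloxy group. The reacting atoms C3, C8, O5 and C1 form a ring of four atoms at the transition state.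

Now the view from the structures alone, before any number. The forecaster reasoned that O5 is the nucleophilic site and C8 the electrophilic one. It expected the attack of O5 on C8 to open the motion, with C3-C8 expected to give way only once the new contact had developed. From that the forecaster pictured an addition-like phase and then a fragmentation-like phase over one saddle point. The forecaster judged the product cumulene to be the poorer arrangement, so the saddle should lie toward the product side. The forecaster argued that a four-centre acyl migration should be costly, and it guessed a barrier on that basis.

On to the path. Conventions, once: barriers are counted from the minimum at the reactant end of the path; unless something else is named they are given in electronic energy, in the gas phase, at B3LYP-D3(BJ)/def2-SVP; charges are IAO charges and bond orders are Wiberg bond orders in the IAO basis.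

The thing to watch is the formyl carbon between its old partner C3 and its new partner O5. In the calculation, 25% into the stretch of the path in which the bonds change, the electronic energy at B3LYP-D3(BJ)/def2-SVP in the gas phase stands at 34.1 kcal/mol above the minimum at the reactant end of the path; C8-O5 is 2.06 Å long (bond order 0.16), C3-C8 is 1.76 Å long (0.77).

Next question: where is the top? Going by the computed path, the transition state comes at 55% of the stretch of the path in which the bonds change. On position, the blind forecast that the transition state would be late holds: judged by how far the bond changes have come, the transition state is late.

How high is the top? The path's own level yields a barrier in electronic energy above the minimum at the reactant end of the path at B3LYP-D3(BJ)/def2-SVP in the gas phase that comes to 63.5 kcal/mol. A single-point check on the same geometry has a barrier in electronic energy above the minimum at the reactant end of the path at ωB97M-V/def2-TZVP//B3LYP-D3(BJ)/def2-SVP in the gas phase that comes to 65.8 kcal/mol. The blind forecast of 44.0 kcal/mol for the barrier in electronic energy above the minimum at the reactant end of the path at B3LYP-D3(BJ)/def2-SVP in the gas phase came out 19.5 kcal/mol too low.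

Which of the two bonds moves when? For the new bond, C8-O5 is half changed at 52% of the stretch of the path in which the bonds change, and for the old one, C3-C8 is half changed at 47% of that stretch. The sequence: the blind forecast that C8-O5 would change before C3-C8 along the path stays open: the calculation does not settle it. As for the profile of the path, the forecast that the path would run in two stages does not hold: the path has a single stage.

Finally look at the product end, where the formyl group sits on O5 and the question is what remains between C3 and C8. There, 99% into the stretch of the path in which the bonds change, the electronic energy at B3LYP-D3(BJ)/def2-SVP in the gas phase stands at 42.8 kcal/mol above the minimum at the reactant end of the path; C8-O5 is 1.38 Å long (bond order 0.96), C3-C8 is 2.77 Å long (0.00).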